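Bonds to make and break, read off `CS[C:2]1=[CH:9][C@@H:5]2[O:8][C:7](=O)[C@@:10]1(Cl)[CH:3]=[CH:4]2>>O=[C:7]=[O:8].CS[c:2]1[c:10](Cl)[cH:3][cH:4][cH:5][cH:9]1`: C10-C7 and C5-O8 break, and no new connection between atoms is drawn.

The step drawn here, read from left to right, is a retro-Diels-Alder loss of carbon dioxide from the bicyclic adduct of a 2-pyrone and an alkyne.

The reactant is one bicyclic molecule with bridgeheads C5 and C10, linked by three two-atom bridges. One bridge is the lactone unit of C7 and O8, where C7 carries the carbonyl oxygen, is bonded to C10, and O8 is bonded to C5. The other two bridges are the double bonds C2-C9 and C3-C4. A methylsulfanyl group stands on C2. At the reacting bridgeheads, C10 carries chlorine and C5 carries hydrogen.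

The product side holds two molecules. One is carbon dioxide, built from C7, O8 and the carbonyl oxygen of the reactant: O8-C7 rises to a double bond. The other is a benzene ring of the six carbons C2, C9, C5, C4, C3 and C10, with chlorine on C10 and the methylsulfanyl group on the adjacent C2. C3-C4 and C2-C9, drawn double in the reactant, are ring bonds of the benzene on the product side. C10-C3, C10-C2, C4-C5 and C5-C9, drawn single in the reactant, gain double-bond character in that ring. C5 and C10 are stereocentres in the reactant and are ring carbons of the benzene in the product.

Throughout this class one molecule becomes two; energies, geometries and harmonic frequencies alike come from B3LYP-D3(BJ)/def2-SVP, gas phase; a reaction energy here is the product side's energy less the reactant side's, taken between the separate, relaxed molecules of the two sides. This step's reaction energy: -49.8 kcal/mol in electronic energy, -51.5 kcal/mol with zero-point energy; the correction is -1.7 kcal/mol. Every vibration keeps some energy even at absolute zero, its zero-point energy; two molecules made from one have fewer vibrations together than the one had. Whatever the class, over 8,144 computed steps in which one molecule becomes two, the largest with 24 non-hydrogen atoms, around a median of -3.8 kcal/mol, four in five of the corrections lie from -5.0 kcal/mol to -2.4 kcal/mol; without a class to go by, the estimate is the electronic reaction energy less 3.8 kcal/mol, give or take 1.4 kcal/mol. For the 367 steps counted in this class alone the correction has a median of -2.1 kcal/mol and spans -2.4 kcal/mol to -1.6 kcal/mol in four cases of five; this step's own correction lies inside that range. With the class known, take 2.1 kcal/mol off a further step's electronic reaction energy to get the one with zero-point energy, with a margin of 0.5 kcal/mol (how far that range reaches from its median); the margins told here describe the correction's spread, not the reaction energy's accuracy. For this step the coarser estimate is -53.6 kcal/mol, the computed value -51.5 kcal/mol: 2.1 kcal/mol away, outside the coarser rule's margin of 1.4 kcal/mol. The class's rule yields -49.8 kcal/mol less 2.1 kcal/mol, that is -51.9 kcal/mol, and leaves 0.4 kcal/mol to the computed -51.5 kcal/mol: inside the class's margin of 0.5 kcal/mol; here the class's rule comes nearer.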